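Which bonds change in the step `O=[C:7]=[CH2:2].CS[C:3]#[C:6]C>>CS[C:3]1=[C:6](C)[C:7](=O)[CH2:2]1`, and what does the calculation give for its barrier? Two bonds have to be made, C2-C3 and C7-C6, and none has to be broken outright; of the bonds already present, C2-C7 drops to a single bond and C6-C3 drops to a double bond. The step drawn here, read from left to right, is a [2+2] cycloaddition of a ketene with an alkyne to a cyclobutenone. The ketene is `O=[C:7]=[CH2:2]`, a chain of two carbons and an oxygen. C2 is its methylene end, bearing two hydrogens and a double bond to C7. C7 bears no hydrogen and has two double bonds, one to C2 and one to the oxygen. The alkyne is `CS[C:3]#[C:6]C`, and its triple bond joins C3 to C6. Neither of these two carbons bears a hydrogen. C3 bears a methylthio group, attached through sulfur, and C6 bears a methyl group. The two ends of the alkyne are therefore distinct, and the reaction as drawn pairs each with one end of the ketene: C3, the carbon bearing sulfur, bonds to the methylene carbon C2, and C6, the carbon bearing methyl, bonds to C7, the carbon bearing oxygen. The product is `CS[C:3]1=[C:6](C)[C:7](=O)[CH2:2]1`. Its new four-membered ring runs through C2, C3, C6 and C7, with a double bond between C3 and C6. C7 is now a ring ketone carbon, with its oxygen outside the ring, and C2 is a ring methylene. Counted from the separated molecules: electronic energies, gas phase, geometries from B3LYP-D3(BJ)/def2-SVP throughout. +2.1 kcal/mol: by so much this step's barrier moves from B3LYP-D3(BJ)/def2-SVP, 14.7 kcal/mol, to B3LYP-D3(BJ)/def2-TZVP, 16.8 kcal/mol. Among the 65 steps of its class computed alike the median move is +2.9 kcal/mol; between +2.1 kcal/mol and +3.7 kcal/mol lie eight of ten: this step lies at the lower edge of that span. Add the class's median to a barrier at B3LYP-D3(BJ)/def2-SVP: in eight of ten or more of these steps the sum lay within 0.8 kcal/mol of the barrier at B3LYP-D3(BJ)/def2-TZVP; on a next step of the class allow for as much. This step's own sum, 17.6 kcal/mol, misses its barrier at B3LYP-D3(BJ)/def2-TZVP by 0.8 kcal/mol: within the allowance; without the median added the miss is 2.1 kcal/mol; this step is itself among the 65 steps counted.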